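As drawn, the reactant `C[C:4](=[CH2:8])[CH:2](N)[CH:5](C)[NH2:6]` carries its reacting atoms in one unbroken chain. The hydrogen H6 sits on the amino nitrogen N6, N6 sits on C5, and C5 also bears a methyl group. C5 is joined to C2, which carries the second amino group of the molecule. C2 in turn is joined to C4, and C4 bears a methyl group and the terminal methylene carbon C8 through a double bond. The products are the imine `[H]/[N:6]=[CH:5]\C` and the amino-substituted alkene `C[C:4]([CH3:8])=[CH:2]N`. To get there, C8-H6 forms, H6-N6 breaks and C2-C5 breaks. In the same step C5-N6 rises to a double bond, C4-C2 rises to a double bond, and C8-C4 drops to a single bond. At the transition state the reacting atoms form a ring of six atoms.

From these structures alone, a forecaster reasoned that a single cyclic arrangement could hand the hydrogen over while the carbon-carbon bond opens and the electron pairs shift, and it therefore expected the path to run in one stage. The forecaster thought the lone pair on N6 could begin to push toward C5 as the carbon-carbon bond stretches, so it expected C2-C5 to change before C8-H6. The barrier was expected to be raised by a reluctant amine hydrogen donor and by an energetically costly exchange of bonds, and the forecaster reasoned that conjugation of the amino group on C2 with the emerging double bond should moderate it. The forecaster judged that these opposing influences should place the transition state midway between the two ends of the path.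

Two conventions are needed for following the path. On energies: unless something else is named, an energy here is an electronic energy at B3LYP-D3(BJ)/def2-SVP in the gas phase, and a barrier is counted from the minimum at the reactant end of the path. On the electronic descriptors: the bond orders are of Wiberg's kind, in the IAO basis and the charges are IAO charges.

The place to look near the reactant end is the chain from H6 across to C8 and the link between C2 and C5: at 24% of the stretch of the path in which the bonds change the electronic energy at B3LYP-D3(BJ)/def2-SVP in the gas phase is 24.7 kcal/mol above the minimum at the reactant end of the path, with C8-H6 at 2.03 Å (bond order 0.05), H6-N6 at 1.03 Å (0.86), C2-C5 at 2.04 Å (0.63). What comes next is the top of the profile, for which the calculation gives a 38.3 kcal/mol barrier in electronic energy above the minimum at the reactant end of the path at B3LYP-D3(BJ)/def2-SVP in the gas phase. On the same geometries, the second treatment yields a 48.5 kcal/mol barrier in electronic energy above the minimum at the reactant end of the path at ωB97M-V/def2-TZVP//B3LYP-D3(BJ)/def2-SVP in the gas phase. Regarding the height, the blind forecast of 39.0 kcal/mol for the barrier in electronic energy above the minimum at the reactant end of the path at B3LYP-D3(BJ)/def2-SVP in the gas phase was 0.7 kcal/mol too high, which counts as a hit. Where does this top lie? The blind forecast that the transition state would be central holds: judged by how far the bond changes have come, the transition state is central.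

The remaining question is how the bond changes are distributed along the way. For the carbon-carbon bond and the bond from nitrogen to hydrogen the computed path is explicit: along the path H6-N6 lags behind C2-C5. As to the pair that the forecast had singled out, the blind forecast that C2-C5 would change before C8-H6 along the path has the numbers leaning in its favour: they put C2-C5 ahead near the reactant end, though not by enough on every measure for a firm call. The forecast that the path would run in one stage holds: the path has a single stage.

What is left to inspect is the product end, where the two fragments and the position of H6 can be read directly: at 100% of the stretch of the path in which the bonds change the electronic energy at B3LYP-D3(BJ)/def2-SVP in the gas phase is 14.3 kcal/mol above the minimum at the reactant end of the path, with C8-H6 at 1.11 Å (bond order 0.89), H6-N6 at 2.03 Å (0.05), C2-C5 at 2.77 Å (0.03).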